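`CC(=O)OC[C:3]#[C:5][CH2:8][B:2]1OCCO1.[CH2:4]=[O:7]`

The ring in which the bonds change has six atoms: B2, C8, C5, C3, C4 and O7. The reaction as drawn is `CC(=O)OC[C:3]#[C:5][CH2:8][B:2]1OCCO1.[CH2:4]=[O:7]>>CC(=O)OC[C:3](=[C:5]=[CH2:8])[CH2:4][O:7][B:2]1OCCO1`. The step drawn here, read from left to right, is a propargylboration of an aldehyde, in which the far end of the triple bond takes the carbonyl carbon over a ring of six.

In `CC(=O)OC[C:3]#[C:5][CH2:8][B:2]1OCCO1`, C3 and C5 share the triple bond. C3 carries a methylene that bears the acetate ester group, and C5 carries the methylene C8, which is bonded to B2. B2 stands in a five-membered ring with two oxygen atoms and two carbon atoms. The partner `[CH2:4]=[O:7]` brings C4 and O7, joined by a double bond. In `[CH2:8]=[C:5]=[C:3]([CH2:4][O:7][B:2]1OCCO1)COC(C)=O`, C3 is bonded to C4, C4 to O7 and O7 to B2, while C8 has become a methylene end, doubly bonded to C5, and C5 is doubly bonded to C3. The five-membered ring on B2 and the acetate ester group appear unchanged on both sides. Two bonds form, C3-C4 and B2-O7, and one breaks, C8-B2. As drawn, O7-C4 drops to a single bond and C5-C8 rises to a double bond.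

The drawing leaves open how these changes are spaced along the path, where the transition state lies on it and how high that point stands. Here, by bond order is meant the Wiberg bond order in the IAO basis, by charge the IAO charge. For what comes next, energies are given in electronic energy at B3LYP-D3(BJ)/def2-SVP in the gas phase and a barrier is counted from the complex of the two partners, unless something else is named.

The atoms to watch are the pairs C3 and C4, B2 and O7, C8 and B2. In the calculation, once 1% of the stretch of the path in which the bonds change lies behind, the electronic energy at B3LYP-D3(BJ)/def2-SVP in the gas phase has come to 3.0 kcal/mol above the complex of the two partners; C3-C4 measures 3.01 Å (bond order 0.02), B2-O7 measures 2.17 Å (0.19), C8-B2 measures 1.60 Å (0.91).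

Do the bonds change together or one after the other? Along the path B2-O7 changes before C3-C4, and along the path B2-O7 changes before C8-B2. Along the path the bonds change in one stage. Bond by bond, B2-O7 has made half of its change by 45% of the stretch of the path in which the bonds change; C3-C4 has made half of its change by 68% of that stretch; C8-B2 has made half of its change by 71% of that stretch.

Where does the transition state lie? 59% of that stretch lies before the transition state. Judged by how far the bond changes have come at the transition state, 40% on average (under 40% early, over 60% late), the transition state is central; the per cent of the stretch says where it lies on the way, which is another measure.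

How high does that point stand? The calculation gives a barrier of 8.5 kcal/mol at B3LYP-D3(BJ)/def2-SVP in the gas phase, in electronic energy, above the complex of the two partners, and beside it a barrier of 11.1 kcal/mol at ωB97M-V/def2-TZVP//B3LYP-D3(BJ)/def2-SVP in the gas phase, in electronic energy, above the complex of the two partners.

Which of the two new bonds has come further at the transition state? At the transition state, C3-C4 is less advanced than B2-O7. And how does the breaking bond C8-B2 stand beside them? At the transition state, B2-O7 is further along than C8-B2, and at the transition state, C3-C4 and C8-B2 are about equally far along.

Next come the same pairs of atoms again: C3 and C4, B2 and O7, C8 and B2. On the computed path, once 100% of the stretch of the path in which the bonds change lies behind, the electronic energy at B3LYP-D3(BJ)/def2-SVP in the gas phase has come to 21.0 kcal/mol below the complex of the two partners; C3-C4 measures 1.55 Å (bond order 0.93), B2-O7 measures 1.36 Å (1.10), C8-B2 measures 2.41 Å (0.09).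

At 100% of that stretch the path is not yet at its end: the energy there lies 17.4 kcal/mol above the minimum at the product end of the path. The optimised structures at the two ends yield a -38.4 kcal/mol reaction energy at B3LYP-D3(BJ)/def2-SVP in the gas phase, in electronic energy, between the minima at the two ends of the path.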